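Question: for the addition of `[O-:5][N+:8]#[C:1]Cl` to `O=C1C=CC(=O)[C:3](Cl)=[CH:4]1` giving `O=C1C=CC(=O)[C@]2(Cl)C(Cl)=NO[C@H]12`, how high is the barrier, how long are the two forming bonds at the saddle point, and where on the way does that saddle point lie?

A forecaster had the drawn structures, the list of changing bonds, the level and the medium in view, and none of the calculated numbers. From the drawing anyone can read the following. C1 carries a chlorine and is triply bonded to N8, which carries O5. C3 carries a chlorine and is doubly bonded to C4, which carries a hydrogen, and each of these two carbons has a carbonyl carbon as ring neighbour. C1-C3 forms and O5-C4 forms, so a five-membered ring is fused onto the six-membered one. To fix the names, partner A is `[O-:5][N+:8]#[C:1]Cl`, which bears C1, O5 and N8, and partner B is `O=C1C=CC(=O)[C:3](Cl)=[CH:4]1`, which bears C3 and C4.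

The forecaster reasoned that the filled orbital of the three-atom partner would feed the empty orbital of the ring partner. It thought that the two chlorines, meeting where C1 approaches C3, should keep these two carbons apart at the saddle point. The oxygen end was expected to reach the carbon bearing hydrogen with greater ease and to come closer to it. For the barrier, the forecaster argued that the two carbonyl groups beside the double bond should make the addition easier than with a plain alkene. It reasoned that the neighbouring chlorines and the loss of conjugation in the ring would add something to the cost again. The forecaster concluded that both new bonds would still be long at the saddle point, and it therefore expected that point to lie early.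

Now to the computed path, beginning with its form: the path runs in one stage, and the reacting atoms make up a ring of five atoms at the saddle point. For the carbon-carbon contact the optimised structure has C1-C3 at 2.20 Å at the transition state, against C1-C3 at 1.52 Å at the product end of the path. The blind forecast of 2.30 Å for C1-C3 at the transition state was 0.10 Å too long, which counts as a hit. The carbon-oxygen contact is found as O5-C4 at 2.25 Å, and the ring once closed has O5-C4 at 1.45 Å at the product end of the path. On this second distance, the blind forecast of 2.12 Å for O5-C4 at the transition state was 0.13 Å too short, which counts as a hit.

How far have the bonds come? A convention is needed here: by bond order is meant the Wiberg bond order in the IAO basis, by charge the IAO charge, at B3LYP-D3(BJ)/def2-SVP. In these terms the bond order of C1-C3 at the transition state, 0.28, and that of O5-C4, 0.24, are about the same. Besides, on average the two forming bonds stand at 27% of their change in bond order at the transition state. As to the place of the saddle point, the blind forecast that the transition state would be early holds: the saddle point is early.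

The flow of charge can be followed through the frontier orbitals, where the gap from the HOMO of partner A to the LUMO of partner B at B3LYP-D3(BJ)/def2-SVP, 3.3 eV, is smaller than the gap from the HOMO of partner B to the LUMO of partner A at B3LYP-D3(BJ)/def2-SVP, 7.4 eV. At the saddle point partner A has given up 0.06 e of charge at the transition state.

The energies remain, and they too need a convention: barriers are counted from the complex of the two partners; unless something else is named they are given in electronic energy, in the gas phase, at ωB97M-V/def2-TZVP//B3LYP-D3(BJ)/def2-SVP. The step ends with a -40.1 kcal/mol reaction energy in electronic energy between the minima at the two ends of the path at ωB97M-V/def2-TZVP//B3LYP-D3(BJ)/def2-SVP in the gas phase. The climb to the saddle point comes out as a 15.1 kcal/mol barrier in electronic energy above the complex of the two partners at ωB97M-V/def2-TZVP//B3LYP-D3(BJ)/def2-SVP in the gas phase. The blind forecast of 11.0 kcal/mol for the barrier in electronic energy above the complex of the two partners at ωB97M-V/def2-TZVP//B3LYP-D3(BJ)/def2-SVP in the gas phase was 4.1 kcal/mol too low.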